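The forecaster could see the structures, the bonds that change, the level and the medium, and it could see no number of the calculation. The step as drawn is `Clc1ccc([N:4]=[N+:9]=[N-:2])cc1.C[C:6](C=O)=[CH2:5]>>C[C@:6]1(C=O)[N:4](c2ccc(Cl)cc2)[N:9]=[N:2][CH2:5]1`.

The step drawn here, read from left to right, is a 1,3-dipolar cycloaddition of an azide to an alkene.

Partner A is `[N-:2]=[N+:9]=[N:4]c1ccc(Cl)cc1`, which bears N2, N4 and N9, and partner B is `[CH2:5]=[C:6](C)C=O`, which bears C5 and C6. N4 carries the chlorophenyl ring, C6 carries the methyl and formyl groups, and C5 is the methylene end of the alkene. Two bonds form, N4-C6 and N2-C5. The product as drawn has a ring of five atoms.

What should happen at the two ends of the azide? The forecaster mistook N2 for the nucleophilic end, which in an azide is the substituted nitrogen, here N4, and so reasoned that N2 would reach for C5, the unsubstituted carbon. It thought that the conjugated aldehyde would make C5 electrophilic. N4 would then close onto C6, the internal carbon with two groups on it. The forecaster expected N2-C5 to be the shorter contact at the transition state, and it expected N4-C6 to lag at that more encumbered carbon.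

What should the climb depend on? The forecaster assumed that the main interaction would be the azide donating into the conjugated alkene. It judged that the chlorine would make the azide a somewhat less eager nucleophile. Its figure for the barrier was expected to reflect that balance.

And the look of the transition state? Both forming bonds should still be long compared with the product. The azide should be just starting to bend. The forecaster concluded that the transition state would be central.

Now the geometry of the calculation. The path has a single stage, and the saddle point carries a single imaginary frequency of 399i cm-1. Of the stretching of the two forming bonds in the imaginary mode, N4-C6 makes up 21%. The optimised structure has an N4-C6 distance of 2.24 Å at the transition state. The forecast of 2.38 Å for N4-C6 came out 0.14 Å too long, which counts as a hit. At C5 the calculation places an N2-C5 distance of 1.96 Å. The forecast of 2.08 Å for N2-C5 came out 0.12 Å too long, which counts as a hit. Ring closure leaves an N4-C6 distance of 1.48 Å at the product end of the path and an N2-C5 distance of 1.47 Å.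

For the next question, charges are IAO charges and bond orders are Wiberg bond orders in the IAO basis, at B3LYP-D3(BJ)/def2-SVP. How far have the forming bonds come? The structure shows a bond order of 0.26 for N4-C6 at the transition state and a bond order of 0.47 for N2-C5. Among the bonds already present there stand a bond order of 1.40 for N4-N9, a bond order of 2.03 for N2-N9 and a bond order of 1.42 for C6-C5. N4-C6 has covered 28% of the way to its product bond order, and N2-C5 has covered 47% of the way to its product bond order. On average the two forming bonds stand at 37% of their change in bond order. The blind forecast that the transition state would be central does not hold: the saddle point is early.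

How much charge has passed between the two molecules? Partner A has taken up 0.05 e of charge at the transition state, and partner B has given up 0.05 e of charge at the transition state. For the frontier orbitals, the gap from the HOMO of partner A to the LUMO of partner B at B3LYP-D3(BJ)/def2-SVP, 4.6 eV, is smaller than the gap from the HOMO of partner B to the LUMO of partner A at B3LYP-D3(BJ)/def2-SVP, 5.8 eV.

What remains is the energy. What follows is enthalpy at ωB97M-V/def2-TZVP on geometries from B3LYP-D3(BJ)/def2-SVP in the gas phase, with each barrier counted from the separated molecules, wherever nothing else is named. Bending each molecule into its shape at the saddle point has a price: the electronic distortion energy of partner A at B3LYP-D3(BJ)/def2-SVP in the gas phase, 23.6 kcal/mol, is larger than that of partner B, 8.5 kcal/mol. Next comes an electronic interaction energy of -20.0 kcal/mol between the two distorted partners at the transition state at B3LYP-D3(BJ)/def2-SVP in the gas phase. The whole step comes to a -23.6 kcal/mol reaction energy between the separate, relaxed molecules of the two sides, in enthalpy at ωB97M-V/def2-TZVP//B3LYP-D3(BJ)/def2-SVP in the gas phase.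

How high is the climb? The calculation arrives at a 12.0 kcal/mol barrier above the separated molecules, in electronic energy at B3LYP-D3(BJ)/def2-SVP in the gas phase. With the final treatment the climb stands at a 19.2 kcal/mol barrier above the separated molecules, in enthalpy at ωB97M-V/def2-TZVP//B3LYP-D3(BJ)/def2-SVP in the gas phase. The blind forecast of 18.5 kcal/mol for the barrier in enthalpy above the separated molecules at ωB97M-V/def2-TZVP//B3LYP-D3(BJ)/def2-SVP in the gas phase came out 0.7 kcal/mol too low, which counts as a hit.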